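`C/[CH:5]=[CH:3]/[CH2:9][B-:1](F)(F)[N+:2](C1CC1)=[CH2:8]`

A: Both reactions share one skeleton: B1 carries two fluorines and C9, C9 is joined to C3, a double bond links C3 to C5, C5 bears a methyl group, and N2 joins B1 and holds the methylene end C8.

B: Draw it for one member.

A: For the cyclopropyl member: `C/[CH:5]=[CH:3]/[CH2:9][B-:1](F)(F)[N+:2](C1CC1)=[CH2:8]>>C[C@H:5]([CH2:8][N:2](C1CC1)[B:1](F)F)[CH:3]=[CH2:9]`.

B: Which bonds change as drawn?

A: C5-C8 forms and C9-B1 breaks. C3-C9 rises to a double bond, C5-C3 drops to a single bond, and N2-C8 drops to a single bond. At the transition state the reacting atoms form a ring of six atoms.

B: And what differs between the two reactions?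

A: One group, on N2. The cyclopropyl member has a cyclopropyl ring there; the acetoxymethyl member, `C=[N+](COC(C)=O)[B-](F)(F)C/C=C/C`, has the acetoxymethyl group.

B: Where does that put it relative to the reacting atoms?

A: N2 neither gains nor loses a bond as drawn. It stands next to C8, which gains one, and next to B1, which loses one.

B: Two questions, then. How high is the barrier in each member, and does the transition state respond at C8, at B1, or at both?

A: Start with the barrier. What follows is electronic energy at ωB97M-V/def2-TZVP on geometries from B3LYP-D3(BJ)/def2-SVP in the gas phase, with each barrier counted from the reactant at its lowest located minimum, wherever nothing else is named. Going from the cyclopropyl member to the acetoxymethyl member lowers the barrier in electronic energy above the reactant at its lowest located minimum at ωB97M-V/def2-TZVP//B3LYP-D3(BJ)/def2-SVP in the gas phase by 3.6 kcal/mol, from 9.5 kcal/mol to 5.9 kcal/mol.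

B: C8 is the carbon of the new bond. How long is C5-C8 at each transition state?

A: In the optimised structures, C5-C8 at the transition state of the cyclopropyl member, 2.07 Å, is shorter than that bond at the transition state of the acetoxymethyl member, 2.17 Å.

B: Now the boron end. What about C9-B1?

A: C9-B1 at the transition state of the cyclopropyl member, 1.82 Å, is longer than that bond at the transition state of the acetoxymethyl member, 1.76 Å.

B: Note that the bond orders are of Wiberg's kind, in the IAO basis, at B3LYP-D3(BJ)/def2-SVP. How far have the two bonds come in each member?

A: The mean share of their change in bond order that the two forming and breaking bonds have made at the transition state of the cyclopropyl member, 39%, is larger than that at the transition state of the acetoxymethyl member, 29%. The transition state is early in both members.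

B: How evenly do the two bonds change?

A: The synchronicity at the transition state of the cyclopropyl member, 0.84, and that at the transition state of the acetoxymethyl member, 0.80, are about the same.

B: And where does the step end?

A: The reaction energy in electronic energy between the reactant and the product, each at its lowest located minimum at ωB97M-V/def2-TZVP//B3LYP-D3(BJ)/def2-SVP in the gas phase for the cyclopropyl member, -25.7 kcal/mol, is higher than that for the acetoxymethyl member, -27.7 kcal/mol.

B: Does the barrier go with the C5-C8 distance here?

A: In this pair the lower barrier in electronic energy above the reactant at its lowest located minimum at ωB97M-V/def2-TZVP//B3LYP-D3(BJ)/def2-SVP in the gas phase goes with the longer C5-C8 distance at the transition state.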